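How far can a group move the barrier of a cycloaddition when it sits on an atom that itself takes up a new bond? The series offers a clean case. Take the chloro member, `Cl[c:1]1o[cH:5][cH:2][cH:7]1.O=C[C:8](F)=[CH2:3]>>O=C[C@:8]1(F)[C@H:5]2O[C@:1](Cl)([CH:7]=[CH:2]2)[CH2:3]1`, in which the diene `Cl[c:1]1[cH:7][cH:2][cH:5]o1` meets `[CH2:3]=[C:8](F)C=O`. In the partner, C3 is a methylene end and C8 bears the fluorine and the formyl group. Two bonds form, C1-C3 and C5-C8, and at the transition state the reacting atoms make a ring of six atoms in every member. In the drawn product, C1-C7 drops to a single bond, C2-C5 drops to a single bond, C3-C8 drops to a single bond, and C7-C2 rises to a double bond. The ring oxygen stays bonded to C1 and C5 and ends up bridging the two.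

From member to member, the one thing that differs is the group on C1. The partner stays as it is, and C5 carries a hydrogen throughout. The varied group therefore stands directly on a reacting atom, and C1 and C5 are both neighbours of the ring oxygen. As drawn, the four members fall into three groups. In `Cl[c:1]1[cH:7][cH:2][cH:5]o1` and `Br[c:1]1[cH:7][cH:2][cH:5]o1`, the chloro and bromo members, a halogen is bonded to C1. In `CO[c:1]1[cH:7][cH:2][cH:5]o1`, the methoxy member, an oxygen atom of the group is bonded to C1, which then carries two oxygen atoms. In `CC[c:1]1[cH:7][cH:2][cH:5]o1`, the ethyl member, a carbon atom is bonded to C1.

Three questions are open. How high are the barriers? Does any other quantity change from member to member along with them? And which of the two new bonds has come further at the transition state?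

For all that comes next, the level is ωB97M-V/def2-TZVP//B3LYP-D3(BJ)/def2-SVP in the gas phase and the energies are given in electronic energy, unless something else is named; a barrier is counted from the separated molecules. Setting neighbours side by side, the barrier in electronic energy above the separated molecules at ωB97M-V/def2-TZVP//B3LYP-D3(BJ)/def2-SVP in the gas phase for the chloro member, 19.1 kcal/mol, and that for the ethyl member, 18.3 kcal/mol, are about the same. In the second pair, the barrier in electronic energy above the separated molecules at ωB97M-V/def2-TZVP//B3LYP-D3(BJ)/def2-SVP in the gas phase for the bromo member, 19.2 kcal/mol, is higher than that for the methoxy member, 17.8 kcal/mol. Across the four members the calculation finds a range of 1.4 kcal/mol between the lowest and the highest value of the barrier in electronic energy above the separated molecules at ωB97M-V/def2-TZVP//B3LYP-D3(BJ)/def2-SVP in the gas phase in the series. Beside it stands a range of 1.0 kcal/mol between the lowest and the highest value of the barrier in electronic energy above the separated molecules at B3LYP-D3(BJ)/def2-SVP in the gas phase in the series.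

Does the reaction energy change from member to member along with the barrier? In rising order of the reaction energy in electronic energy between the separate, relaxed molecules of the two sides at ωB97M-V/def2-TZVP//B3LYP-D3(BJ)/def2-SVP in the gas phase: the methoxy member, -17.3 kcal/mol, and the chloro member, -16.4 kcal/mol, and the bromo member, -16.3 kcal/mol, about the same; the ethyl member, -14.6 kcal/mol.

The next quantity is a distance. C1-C3 is the new bond on the atom that carries the group; how long is it at the transition state? In rising order of the length of C1-C3 at the transition state: the ethyl member, 1.90 Å, and the bromo member, 1.92 Å, and the chloro member, 1.93 Å, about the same; the methoxy member, 1.98 Å.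

A distance is one measure of a forming bond, and bond order is another. For what comes now, by bond order is meant the Wiberg bond order in the IAO basis, at B3LYP-D3(BJ)/def2-SVP. Where on the way from the separate molecules to the product do these saddle points stand? The transition state is central in all four members.

Which new bond has come further, and does the answer hold for each kind of atom on C1? Among the members with a halogen on C1, C1-C3 is further along than C5-C8 at the transition state of the bromo member, and at the transition state of the chloro member, C5-C8 is less advanced than C1-C3. With the ethyl group on C1, C1-C3 has covered 60% of the way to its product bond order at the transition state of the ethyl member, and C5-C8 has covered 27% of the way to its product bond order. Where the methoxy group stands on C1, C1-C3 has covered 54% of the way to its product bond order at the transition state of the methoxy member, and C5-C8 has covered 33% of the way to its product bond order. Taking the bonds as a pair for these two groups, the two forming bonds have made 44% of their change in bond order on average at the transition state of the ethyl member, and the two forming bonds have made 44% of their change in bond order on average at the transition state of the methoxy member.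

How evenly do the two bonds change across the series? In rising order of the synchronicity at the transition state: the ethyl member, 0.62, and the bromo member, 0.65, and the chloro member, 0.66, about the same; the methoxy member, 0.77.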